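The cyano member: `N#C[C:9]([O:3][CH2:2][CH:4]=[CH2:7])=[S:1]>>N#C[C:9](=[O:3])[S:1][CH2:7][CH:4]=[CH2:2]`

The tert-butyl member: `CC(C)(C)[C:9]([O:3][CH2:2][CH:4]=[CH2:7])=[S:1]>>CC(C)(C)[C:9](=[O:3])[S:1][CH2:7][CH:4]=[CH2:2]`

Each of the two reactions drawn here, read from left to right, is a [3,3] rearrangement of an O-allylic thiono compound to the S-allylic thiolo compound, drawn as one step.

Same in both members: an allyl chain, running C2 to C4 to C7, with its double bond between C4 and C7, hangs on O3 through C2. O3 is singly bonded to C9, and C9 is double-bonded to S1. The new bond is S1-C7, joining the sulfur to the terminal carbon of the chain, and O3-C2 breaks. In the same step C9-O3 rises to a double bond, S1-C9 drops to a single bond, C2-C4 rises to a double bond and C4-C7 drops to a single bond.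

The one change is the group on C9: the cyano member has a cyano group there, the tert-butyl member a tert-butyl group. C9 keeps its three neighbours throughout. O3 and S1, which each gain or lose a neighbour, are both bonded straight to C9, so the group sits on the atom next to both. The group's own bonds are drawn alike on both sides.

Products: the cyano member ends with C9 carrying the cyano group, a double bond to O3 and a single bond to S1; the tert-butyl member ends with the same arrangement around C9, with the tert-butyl group in that place. In both, S1 carries the allyl chain, attached at C7, with its double bond between C2 and C4.

Which barrier is the lower is said only for gaps over 1.0 kcal/mol; the barriers are given in electronic energy, in the gas phase; the zero of both barriers is the reactant at its lowest located minimum; both levels use one set of geometries, optimised at B3LYP-D3(BJ)/def2-SVP.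

At M06-2X/def2-TZVP the calculation gives 31.5 kcal/mol for the cyano member and 34.1 kcal/mol for the tert-butyl member: the two lie 2.6 kcal/mol apart, and the cyano member has the lower barrier.

For the cyano member the barrier at ωB97M-V/def2-TZVP is 30.1 kcal/mol, for the tert-butyl member it is 33.0 kcal/mol: the cyano member has the lower barrier, by 2.9 kcal/mol.

The cyano member's barrier moves by -1.4 kcal/mol from M06-2X/def2-TZVP to ωB97M-V/def2-TZVP, the tert-butyl member's by -1.1 kcal/mol; with its sign, as the tert-butyl member's barrier less the cyano member's, the gap reads +2.6 kcal/mol and then +2.9 kcal/mol: a move of 0.3 kcal/mol.

Among 143 counted pairs that 121 reactions of the class form, a gap moves by 0.2 kcal/mol in the median where a barrier moves by 1.2 kcal/mol (sizes alone), and by 0.4 kcal/mol or less in eight pairs of ten; of the 80 pairs whose gap is called at M06-2X/def2-TZVP, the order at ωB97M-V/def2-TZVP is the same in 73, the reverse in none and too close to call in 7; this pair is one of those counted.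

When a further pair of the class is taken up, take the gap at M06-2X/def2-TZVP as the estimate of the gap at ωB97M-V/def2-TZVP, usually to within 0.4 kcal/mol; against a gap's 0.2 kcal/mol, a barrier's own median move is 1.2 kcal/mol: twice as much or more; the 0.4 kcal/mol comes from the spread of the gaps' moves and says nothing of the error of either level.

Here the gap moves by 0.3 kcal/mol, which is within the allowance of 0.4 kcal/mol; and the order stands: the lower barrier is the cyano member's at M06-2X/def2-TZVP and at ωB97M-V/def2-TZVP.

How often such an estimate holds was counted on some computed cases of the class; for further cases it may hold less often.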